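I start with the ring in which the bonds change. The step as drawn is `Br[C:1]([CH:2]=[CH2:9])=[CH2:4].N#Cc1ccc(C[CH:7]=[O:8])cc1>>N#Cc1ccc(C[C@H:7]2[CH2:9][CH:2]=[C:1](Br)[CH2:4][O:8]2)cc1`. The ring runs C1, C2, C9, C7, O8, C4 and back to C1. That makes six atoms. In `[CH2:9]=[CH:2][C:1](=[CH2:4])Br` the double bonds are C1-C4 and C2-C9, and C1 carries the bromine. In `N#Cc1ccc(C[CH:7]=[O:8])cc1` the double bond is C7-O8. A methylene group on C7 links it to the benzene ring with the cyano group.

As drawn, from left to right, this step is a hetero-Diels-Alder reaction of a diene with a heterodienophile.

Now I go through the bonds. C9-C7 forms. C4-O8 forms. C2-C1 rises to a double bond. C9-C2 drops to a single bond. C1-C4 drops to a single bond. C7-O8 drops to a single bond. In the product the bromine still sits on C1, and O8 is the one oxygen of the ring. The transition state has the endo shape.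

Four things are open. How high is the barrier? From which point is it counted? What happens to the number at other levels? Where does the step lead? I take them in turn.

One convention comes before any energy: what follows is electronic energy at ωB97M-V/def2-TZVP on geometries from B3LYP-D3(BJ)/def2-SVP in the gas phase, with each barrier counted from the separated molecules, wherever nothing else is named. The step has a barrier of 24.0 kcal/mol at ωB97M-V/def2-TZVP//B3LYP-D3(BJ)/def2-SVP in the gas phase, in electronic energy, above the separated molecules.

Two partners can meet before they react. They form a complex, and that complex is a starting point of its own. From there the calculation finds a barrier of 28.7 kcal/mol at ωB97M-V/def2-TZVP//B3LYP-D3(BJ)/def2-SVP in the gas phase, in electronic energy, above the complex of the two partners.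

How far apart do the two zeros lie on the level of the geometries? Counted from the complex of the two partners the barrier in electronic energy at B3LYP-D3(BJ)/def2-SVP in the gas phase is 7.0 kcal/mol higher than counted from the separated molecules. The depth of the complex is no sharp number here: in a double-zeta basis close partners borrow each other's basis functions, and that lowers both the complex and the transition state by a few kcal/mol against the separated molecules.

Next I hold the geometries fixed and change the method on top of them. What does each combination give? On the geometries optimised at B3LYP-D3(BJ)/def2-SVP, the saddle point's and those of the minima on both sides, the barrier in electronic energy above the separated molecules in the gas phase comes to 17.0 kcal/mol at B3LYP-D3(BJ)/def2-SVP, 21.4 kcal/mol at B3LYP-D3(BJ)/def2-TZVP, 15.6 kcal/mol at PBE0-D3(BJ)/def2-SVP, 19.1 kcal/mol at PBE0-D3(BJ)/def2-TZVP and 24.0 kcal/mol at ωB97M-V/def2-TZVP.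

I want each shift on its own, measured from the level of the geometries. I begin by keeping the functional: with B3LYP-D3(BJ)/def2-SVP as the reference, B3LYP-D3(BJ)/def2-TZVP//B3LYP-D3(BJ)/def2-SVP gives a barrier, counted from the separated molecules, that is 4.4 kcal/mol higher, in electronic energy in the gas phase. Then I change the functional and keep the basis: with B3LYP-D3(BJ)/def2-SVP as the reference, PBE0-D3(BJ)/def2-SVP//B3LYP-D3(BJ)/def2-SVP gives a barrier, counted from the separated molecules, that is 1.4 kcal/mol lower, in electronic energy in the gas phase. Then I change both: with B3LYP-D3(BJ)/def2-SVP as the reference, PBE0-D3(BJ)/def2-TZVP//B3LYP-D3(BJ)/def2-SVP gives a barrier, counted from the separated molecules, that is 2.1 kcal/mol higher, in electronic energy in the gas phase.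

That leaves the last question, the place where the step leads.

The path spans a -19.3 kcal/mol reaction energy at B3LYP-D3(BJ)/def2-SVP in the gas phase, in electronic energy, between the minima at the two ends of the path.

The step shows a -20.5 kcal/mol reaction energy at ωB97M-V/def2-TZVP//B3LYP-D3(BJ)/def2-SVP in the gas phase, in electronic energy, between the minima at the two ends of the path.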